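"One saddle point, several quoted barriers: what do I mean when I say the barrier of this step?"

Let us take that slowly, and start with the molecules before any number. The step as drawn is `C[N:7](C)Cc1ccccc1Cl.N#C[CH2:2][Br:9]>>C[N+:7](C)(Cc1ccccc1Cl)[CH2:2]C#N.[Br-:9]`. N7 carries two methyl groups and a benzyl group, and the ring of that benzyl group has chlorine on the carbon next to the point of attachment. C2 carries a cyano group, two hydrogens and Br9. N7-C2 forms and C2-Br9 breaks. N7 ends up with a formal positive charge, and Br9 leaves as bromide.

The step drawn here, read from left to right, is a Menshutkin reaction (an amine with an alkyl halide).

Now your question splits into smaller ones. How high does the saddle point stand? Above which starting point do we measure it? And what happens to the number when the geometries stay put and the method for the energy changes?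

What follows is electronic energy at ωB97M-V/def2-TZVP on geometries from B3LYP-D3(BJ)/ma-def2-SVP (with p functions on hydrogen) in a conductor-like polarizable continuum model of acetonitrile wherever nothing else is named, with each barrier counted from the separated molecules; the geometries were optimised in that medium too. For this step the calculation finds a barrier in electronic energy above the separated molecules at ωB97M-V/def2-TZVP//B3LYP-D3(BJ)/ma-def2-SVP (with p functions on hydrogen) in a conductor-like polarizable continuum model of acetonitrile that comes to 11.5 kcal/mol.

Next, the starting point. The two molecules can also sit together in a complex at the reactant end of the path, and that minimum is a zero of its own. Counted from there, the same saddle point has a barrier in electronic energy above the complex of the two partners at ωB97M-V/def2-TZVP//B3LYP-D3(BJ)/ma-def2-SVP (with p functions on hydrogen) in a conductor-like polarizable continuum model of acetonitrile that comes to 14.8 kcal/mol.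

The gap between the two zeros can also be read at the level that supplied the geometries. Counted from the complex of the two partners the barrier in electronic energy at B3LYP-D3(BJ)/ma-def2-SVP (with p functions on hydrogen) in a conductor-like polarizable continuum model of acetonitrile is 5.5 kcal/mol higher than counted from the separated molecules. One caution: in a basis of this size each partner borrows the other's basis functions once the two are close, which lowers the complex and the transition state by a few kcal/mol against the separated molecules (basis-set superposition).

Now keep every structure as it is and change only the method that supplies the energy. On the geometries optimised at B3LYP-D3(BJ)/ma-def2-SVP (with p functions on hydrogen), the saddle point's and those of the minima on both sides, the barrier in electronic energy above the separated molecules in a conductor-like polarizable continuum model of acetonitrile comes to 2.6 kcal/mol at B3LYP-D3(BJ)/ma-def2-SVP (with p functions on hydrogen), 10.1 kcal/mol at M06-2X/def2-TZVP, 7.4 kcal/mol at PBE0-D3(BJ)/def2-TZVP and 11.5 kcal/mol at ωB97M-V/def2-TZVP.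

One question remains: where does the step lead, once bromide has gone from C2? The path shows a -24.2 kcal/mol reaction energy in electronic energy between the minima at the two ends of the path at B3LYP-D3(BJ)/ma-def2-SVP (with p functions on hydrogen) in a conductor-like polarizable continuum model of acetonitrile. The step has a -23.1 kcal/mol reaction energy in electronic energy between the minima at the two ends of the path at ωB97M-V/def2-TZVP//B3LYP-D3(BJ)/ma-def2-SVP (with p functions on hydrogen) in a conductor-like polarizable continuum model of acetonitrile.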